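Which groups sit on the atoms that react? In `C[C:3]1=[C:6](c2ccccc2F)[N:4](C)[C:5](=[O:1])[C:8]1=O>>C[C:3](/[C:6](c1ccccc1F)=[N:4]/C)=[C:8]=O.[C-:5]#[O+:1]` the left side is a five-membered ring of C3, C6, N4, C5 and C8. C3 carries a methyl group, C6 a fluorophenyl ring with the fluorine ortho to the point of attachment, and N4 a second methyl group. C5 carries O1 as a carbonyl oxygen and forms an amide with N4. C8 carries the other carbonyl oxygen, and C5 and C8 are neighbours, two carbonyl carbons joined directly.

What leaves the ring? The right side shows C5 and O1 as carbon monoxide, drawn with a formal negative charge on C5 and a formal positive charge on O1. C5 has exactly two ring bonds, and both must go: N4-C5 breaks and C5-C8 breaks. With these two bonds gone the ring is open and C5 stands apart with O1 alone. C5-O1 rises to a triple bond.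

What becomes of N4 and C6? N4 is left with its methyl group and C6, and N4-C6 rises to a double bond. That makes an imine, with the fluorophenyl ring still on its carbon. C3-C6 drops to a single bond.

What becomes of C3 and C8? On the left C8 has three neighbours: C3, C5 and its oxygen. On the right it has two, C3 and the oxygen, and C8-C3 rises to a double bond. C3 keeps its methyl group and its link to C6. C8 now stands between two double bonds, the mark of a ketene. The open chain on the right therefore holds an imine and a ketene joined through C3-C6.

What does the climb to the saddle point of this step cost?

Each number in a solvent rests on single points at the gas-phase geometries, in electronic energy at B3LYP-D3(BJ)/def2-SVP, and is set against the gas phase; the barrier is counted from the minimum at the reactant end of the path; up to 0.5 kcal/mol counts as about the same. The calculation gives this step a barrier of 50.3 kcal/mol in the gas phase.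

For acetonitrile, the conductor-like model raises the barrier by 4.6 kcal/mol; SMD raises it by 6.2 kcal/mol. For toluene, the conductor-like model raises the barrier by 2.5 kcal/mol; SMD raises it by 4.4 kcal/mol. Of the two solvents in the conductor-like model, acetonitrile gives the higher barrier, by 2.1 kcal/mol.

What then of the atoms where the bonds change?

The charges are IAO charges. The labelled atoms are the ring atoms C3, C6, N4, C5 and C8 and the carbonyl oxygen O1 on C5: N4-C5 and C5-C8 break, N4-C6 and C8-C3 rise to double bonds, C5-O1 rises to a triple bond, and C3-C6 drops to a single bond. At the transition state the labelled atoms bear about as much charge, signs aside, as at the reactant end of the path. In every 100 steps computed alike whose labelled atoms bear about as much charge, signs aside, at the transition state, acetonitrile in the conductor-like model lowers the barrier in 46, raises it in 18 and leaves it about the same in 36: this step belongs to the 18 with the higher barrier; in SMD acetonitrile raises this step's barrier.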